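What does it cost to join these two molecules, the substrate and the chloroacetamide? Let us put the step on the board, with its atoms labelled: `c1[n:1]c2c(c(nn2C)OC)c(n1)NS(c1c(Cl)c(ccc1)Cl)(=O)=O.[CH2:8](C(=O)NC)[Cl:9]>>O=C(NC)[CH2:8][n+:1]1cnc(NS(c2cccc(c2Cl)Cl)(=O)=O)c2c(OC)nn(c12)C.[Cl-:9]`. In kind, the step is a halide displacement at carbon by a pyridine-type nitrogen.

Let us read the drawing slowly. The substrate is two fused rings: a six-membered ring with two nitrogens and a five-membered ring with two nitrogens. The five-membered ring carries a methoxy group on carbon and a methyl group on one of its nitrogens. The six-membered ring carries a sulfonamide nitrogen, and the sulfur of that group bears a dichlorophenyl ring. N1 is a ring nitrogen with two carbon neighbours: one bears hydrogen, and the other is the fusion carbon next to the methylated nitrogen. In the chloroacetamide, C8 is a methylene carbon between the amide carbonyl carbon and Cl9.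

Two bonds change, both at C8: N1-C8 forms, and C8-Cl9 breaks. In the product N1 bears a formal positive charge, and Cl9 is a chloride ion. How long are these two bonds at the transition state? And in which direction does charge go between the two molecules?

The chloroacetamide has C8-Cl9 measuring 1.79 Å in the path's first minimum. The drawn cation carries N1-C8 of length 1.48 Å at the product end. The picture we want has N1-C8 measuring 1.92 Å and C8-Cl9 at 2.37 Å at the transition state.

What do those lengths amount to as bonding? For this second measure, note that charges and Wiberg bond orders come from GFN2-xTB. We read an N1-C8 bond order of 0.40 in the transition state, beside a C8-Cl9 bond order of 0.45.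

Now the direction of charge. The substrate has given up charge at the saddle point, and the chloroacetamide has taken up charge at the saddle point.

That brings us back to our opening question, the cost. Behind energies and structures stands the neural network potential OrbMol v2. Counting starts at the complex of both partners, in gas-phase electronic energy, unless said otherwise. For this step the computation gives a 42.6 kcal/mol barrier. The barrier belongs to one initial conformer. The potential was built to copy ωB97M-V in def2-TZVPD.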